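A: Start with the structures: `N#Cc1cccc([C@H:7]2[CH:2]=[CH:3][CH2:6][S@@:9](=O)[O:4]2)c1>>N#Cc1cccc(/[CH:7]=[CH:2]\[CH:3]=[CH2:6])c1.O=[S:9]=[O:4]`. The forecaster thought that this six-membered ring would simply fall apart into the aryl diene and sulfur dioxide.

B: What do we call the step?

A: As drawn, from left to right, this step is a retro-hetero-Diels-Alder loss of sulfur dioxide from a sultine to a diene.

B: Which bonds change, reading only the drawing?

A: C6-S9 and C7-O4 break. C3-C2 drops to a single bond, while C2-C7, C6-C3 and O4-S9 rise to a double bond. C7 is bonded to O4 and carries the aryl ring with its cyano group. C6 is a methylene end bonded to S9.

B: Would someone with only these structures treat the two breaking bonds as equals?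

A: The forecaster reasoned that they would differ. It reasoned that the carbon-oxygen bond would be the shorter and stronger of the two. It expected positive character to develop at C7 as that bond opened. It thought that the aryl ring could delocalize this character despite the pull of the cyano group. It expected the carbon-sulfur bond to be longer and weaker, with no such help at the methylene carbon. The forecaster concluded that both bonds would be well extended at the saddle point.

B: And the overall look of that saddle point?

A: The forecaster pictured it in a central position between the cyclic reactant and the separated fragments.

B: What would it say about the height of the climb?

A: The forecaster reasoned that the conjugation gained in the aryl diene would ease the climb. It expected the cyano group to raise the barrier slightly by weakening the benzylic stabilization.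

B: Now the saddle point itself. What kind of path does it sit on?

A: The optimised structure has a single imaginary frequency of 375i cm-1. The path runs in one stage. Of the stretching of the two breaking bonds in the imaginary mode, C7-O4 makes up 67%.

B: Take the carbon-sulfur bond.

A: The reactant has a C6-S9 distance of 1.89 Å at the reactant end of the path. The saddle point shows a C6-S9 distance of 2.27 Å at the transition state. The forecast of 2.40 Å for C6-S9 was 0.13 Å too long, which counts as a hit.

B: And C7-O4?

A: Its geometry runs from a C7-O4 distance of 1.45 Å at the reactant end of the path to a C7-O4 distance of 1.99 Å at the transition state. The forecast of 2.15 Å for C7-O4 was 0.16 Å too long.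

B: How far have the bonds come by then?

A: The charges are IAO charges and the bond orders are of Wiberg's kind, in the IAO basis, at B3LYP-D3(BJ)/def2-SVP. The two breaking bonds stand at C6-S9 with a bond order of 0.44 at the transition state and C7-O4 with a bond order of 0.38. The carbon chain of the diene shows C6-C3 with a bond order of 1.37, C2-C7 with a bond order of 1.33 and C3-C2 with a bond order of 1.49. Within the departing fragment there is O4-S9 with a bond order of 1.10.

B: Put that on a scale from start to finish.

A: C6-S9 stands at 50% of its change in bond order, and C7-O4 stands at 59% of its change in bond order. The two breaking bonds have made 54% of their change in bond order on average. The blind forecast that the transition state would be central holds: this is a central transition state.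

B: Then the energies. What are the terms?

A: Unless something else is named, an energy here is an electronic energy at ωB97M-V/def2-TZVP on geometries from B3LYP-D3(BJ)/def2-SVP in the gas phase, and a barrier is counted from the minimum at the reactant end of the path. The path computed for this step runs through the exo saddle point. For the whole step the calculation has a 3.9 kcal/mol reaction energy in electronic energy between the minima at the two ends of the path at ωB97M-V/def2-TZVP//B3LYP-D3(BJ)/def2-SVP in the gas phase.

B: Does a continuum medium move the barrier?

A: Going from the gas phase to the SMD (solvation model based on density) continuum model of acetonitrile at B3LYP-D3(BJ)/def2-SVP, in electronic energy, moves the barrier, counted from the reactant at its lowest located minimum, by 0.3 kcal/mol, which counts as about the same. Going from the gas phase to the SMD (solvation model based on density) continuum model of toluene at B3LYP-D3(BJ)/def2-SVP, in electronic energy, moves the barrier, counted from the reactant at its lowest located minimum, by 0.2 kcal/mol, which counts as about the same.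

B: How high is the climb, method by method?

A: On the geometries optimised at B3LYP-D3(BJ)/def2-SVP, the saddle point's and those of the minima on both sides, the barrier in electronic energy above the minimum at the reactant end of the path in the gas phase comes to 18.4 kcal/mol at B3LYP-D3(BJ)/def2-SVP, 18.2 kcal/mol at B3LYP/6-31G(d), 17.4 kcal/mol at B3LYP-D3(BJ)/6-31G(d), 24.7 kcal/mol at M06-2X/def2-TZVP and 24.5 kcal/mol at ωB97M-V/def2-TZVP. The blind forecast of 24.0 kcal/mol for the barrier in electronic energy above the minimum at the reactant end of the path at ωB97M-V/def2-TZVP//B3LYP-D3(BJ)/def2-SVP in the gas phase was 0.5 kcal/mol too low, which counts as a hit.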